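Take the starting molecule, `O=[C:3]1[CH2:1][C@:2](C2CCCC2)(C(F)(F)F)[O:7]1`, and look at what sits on each atom. C2 carries a cyclopentyl group and a trifluoromethyl group, and its other two bonds go to C1 and O7, so it has no hydrogen. C1 is a methylene carbon with two hydrogens, joined to C2 on one side and to C3 on the other. C3 is a carbonyl carbon, and its single bond to O7 closes the ring. What kind of ring is that? The molecule holds a cyclic ester with a ring of four atoms: three carbons and one oxygen.

Now you can look at the whole reaction: `O=[C:3]1[CH2:1][C@:2](C2CCCC2)(C(F)(F)F)[O:7]1>>O=[C:3]=[O:7].FC(F)(F)[C:2](C1CCCC1)=[CH2:1]`. What comes out? You get two molecules, carbon dioxide, `O=[C:3]=[O:7]`, and the alkene `[CH2:1]=[C:2](C1CCCC1)C(F)(F)F`. Which bonds must change? C1-C3 breaks, and C2-O7 breaks. These two bonds share no atom, so the ring comes apart into two fragments. C1-C2 rises to a double bond, and C2 holds on to its cyclopentyl and trifluoromethyl groups. O7-C3 rises to a double bond, and C3 then has a double bond to each of its two oxygens.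

What about the hydrogens? Count them on C1: there are two in the ring and two in the alkene, so no hydrogen moves. C2 is a stereocentre as drawn in the ring, and in the alkene it has three neighbours and is a stereocentre no more. No atom carries a formal charge on either side of the arrow. All four bond changes belong to the same step.

How high is the barrier for this step?

Energies are electronic, at B3LYP-D3(BJ)/def2-SVP; the barrier is counted from the minimum at the reactant end of the path; each number in a solvent rests on single points at the gas-phase geometries and is set against the gas phase; 0.5 kcal/mol or less counts as about the same. For the opening of this ring, the calculation gives a barrier of 39.0 kcal/mol in the gas phase. For acetonitrile, the conductor-like model lowers the barrier by 1.6 kcal/mol; SMD lowers it by 1.2 kcal/mol. For toluene, the conductor-like model lowers the barrier by 0.8 kcal/mol; SMD lowers it by 0.6 kcal/mol. Acetonitrile leaves the barrier 0.8 kcal/mol below where toluene leaves it, both in the conductor-like model. The charges are IAO charges. The labelled atoms are C1, C2, C3 and O7, the atoms of the ring as drawn: C1-C3 and C2-O7 break, C1-C2 rises to a double bond, and O7-C3 rises to a double bond. Signs aside, the labelled atoms bear 0.26 e more charge at the transition state than at the reactant end of the path. Take 100 steps computed alike whose labelled atoms bear over 0.10 e more charge, signs aside, at the transition state: acetonitrile in the conductor-like model lowers the barrier in 64 of them, leaves it about the same in 20 and raises it in 16; this step is among the 64 with the lower barrier; in SMD acetonitrile lowers this step's barrier.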